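`C[CH:9]=[C:6]=O.C[CH:4]=[C:1]=O`

Which bonds have to be made and broken among C9, C6, C4 and C1 in `C[CH:9]=[C:6]=O.C[CH:4]=[C:1]=O>>C[C@H:9]1[C:6](=O)[C@H:4](C)[C:1]1=O`? The step drawn here, read from left to right, is a [2+2] cycloaddition of two ketenes to a cyclobutane-1,3-dione.

What are the two molecules? They are `C[CH:9]=[C:6]=O` and `C[CH:4]=[C:1]=O`, one and the same compound under two sets of labels. Each is a ketene: a chain of three atoms joined by two double bonds, carbon to carbon and carbon to oxygen. In one molecule, C9 bears a methyl group and a hydrogen and is double-bonded to C6, and C6 carries the oxygen. In the other, C4 bears a methyl group and a hydrogen and is double-bonded to C1, and C1 carries the oxygen.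

Which new bonds join them? Two bonds form, C9-C1 and C6-C4. Each runs from the methyl-bearing carbon of one ketene to the oxygen-bearing carbon of the other. Neither pair of like carbons is joined: C9 and C4 stay unbonded to each other, and so do C6 and C1.

What happens to the double bonds already there? C9-C6 drops to a single bond, and C4-C1 drops to a single bond. No link between two atoms is lost outright, and both carbon-oxygen double bonds stand in the product as they stand in the ketenes.

What is new in the product, `C[C@H:9]1[C:6](=O)[C@H:4](C)[C:1]1=O`? It is a four-membered carbon ring. C6 and C1 are now ring ketone carbons, each with its oxygen, and C9 and C4 lie between them. C9 and C4 each bear a methyl group, a hydrogen and two ring bonds, and the drawn structure gives both centres a defined configuration.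

The geometries come from B3LYP-D3(BJ)/def2-SVP; the barriers, electronic energies in the gas phase, count from the separated molecules. This step's barrier is 14.5 kcal/mol at B3LYP-D3(BJ)/def2-SVP and 18.2 kcal/mol at ωB97M-V/def2-TZVP: it moves by +3.7 kcal/mol. The class's own record, 99 steps computed alike: a median move of +4.6 kcal/mol, eight of ten from +3.6 kcal/mol to +5.9 kcal/mol: this step lies inside that span. The barrier at B3LYP-D3(BJ)/def2-SVP with the class's median added came within 1.3 kcal/mol of the barrier at ωB97M-V/def2-TZVP in eight of ten or more of these steps: allow for as much on a next step of the class. This step's own sum, 19.1 kcal/mol, misses its barrier at ωB97M-V/def2-TZVP by 0.9 kcal/mol: within the allowance; with nothing added the two barriers lie 3.7 kcal/mol apart; this step is one of the 99 steps counted.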